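Look at the groups first. On the left of `[CH3:8][OH:6].FC(F)C[CH:2]=[O:1]>>[CH2:8]=[O:6].FC(F)C[CH2:2][OH:1]`, C8 carries H8, two further hydrogens and O6, and O6 carries H6. In the partner, C2 carries one hydrogen and is double-bonded to O1, and a methylene carbon links C2 to a difluoromethyl group. The step drawn here, read from left to right, is an uncatalysed transfer of two hydrogens from an alcohol to a carbonyl group. Two bonds form and two break: H8-C2 forms, H6-O1 forms, H8-C8 breaks and O6-H6 breaks. C8-O6 rises to a double bond, and C2-O1 drops to a single bond.

From these structures, the hydrogen on O6 should be weakly held and should shift easily between the two oxygens. The forecaster reasoned that pushing H8 off C8 as a hydride would be the expensive event. The forecaster expected O6-H6 to loosen first and H8-C8 to break in the heavy part of the climb. The forecaster concluded that one saddle would divide a proton-shift stage from a hydride-shift stage, which would make a path in two stages. The forecaster judged that the hydride shift would decide where the transition state stood and that this place would be central. The difluoromethyl group should make C2 a better hydride acceptor, and the forecaster thought that this would lower the barrier somewhat. The forecaster also thought that the unactivated alcohol would limit that gain.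

The calculation takes over here. Unless something else is named, an energy here is an electronic energy at B3LYP-D3(BJ)/def2-SVP in the gas phase, and a barrier is counted from the complex of the two partners. For the bonds, the charges are IAO charges and the bond orders are of Wiberg's kind, in the IAO basis.

Watch H8 and H6 on the climb: at 26% of the stretch of the path in which the bonds change the electronic energy at B3LYP-D3(BJ)/def2-SVP in the gas phase is 20.6 kcal/mol above the complex of the two partners, with H8-C2 at 1.66 Å (bond order 0.13), H6-O1 at 1.47 Å (0.16), H8-C8 at 1.12 Å (0.82), O6-H6 at 0.99 Å (0.71).

Where does the transition state lie? The transition state lies at 47% of the stretch of the path in which the bonds change. The climb to it comes out as a 32.1 kcal/mol barrier in electronic energy above the complex of the two partners at B3LYP-D3(BJ)/def2-SVP in the gas phase. Beside it stands a 36.6 kcal/mol barrier in electronic energy above the complex of the two partners at ωB97M-V/def2-TZVP//B3LYP-D3(BJ)/def2-SVP in the gas phase. The blind forecast of 34.0 kcal/mol for the barrier in electronic energy above the complex of the two partners at B3LYP-D3(BJ)/def2-SVP in the gas phase was 1.9 kcal/mol too high, which counts as a hit. On where the saddle sits: the blind forecast that the transition state would be central holds: judged by how far the bond changes have come, the transition state is central.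

And do the bonds change together or one after the other? The forecast that O6-H6 would change before H8-C8 along the path does not hold: along the path H8-C8 and O6-H6 change together. H8-C2, H6-O1, H8-C8 and O6-H6 are about equally far along at the transition state. As for the shape of the path, the blind forecast that the path would run in two stages does not hold: the path runs in one stage.

Now H8-C2 and O6-H6 again, at the next point of the path: at 49% of the stretch of the path in which the bonds change the electronic energy at B3LYP-D3(BJ)/def2-SVP in the gas phase is 31.9 kcal/mol above the complex of the two partners, with H8-C2 at 1.31 Å (bond order 0.51), H6-O1 at 1.15 Å (0.48), H8-C8 at 1.37 Å (0.43), O6-H6 at 1.23 Å (0.39).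

At 49% of that stretch the path is not yet at its end: the energy there lies 26.1 kcal/mol above the minimum at the product end of the path. The step comes with a 5.8 kcal/mol reaction energy in electronic energy between the minima at the two ends of the path at B3LYP-D3(BJ)/def2-SVP in the gas phase.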